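`[c:9]1([CH3:7])[n:3](-[c:4]2[c:8]([C:6](F)([F:2])F)ccc[cH:5]2)[n:10]c(C)c1/C=C1\C(=O)C(=C(C)N1)C(OCC)=O`

The rings here run in a line: a pyrrolone carrying an ethyl ester, joined through an alkene bridge to a pyrazole, and that pyrazole joined by the single bond N3-C4 to a benzene ring. How hard is it to swing the benzene ring past the pyrazole? Here is the molecule, and the bond that moves is N3-C4: `[c:9]1([CH3:7])[n:3](-[c:4]2[c:8]([C:6](F)([F:2])F)ccc[cH:5]2)[n:10]c(C)c1/C=C1\C(=O)C(=C(C)N1)C(OCC)=O`

No bond forms or breaks: this is a turn around the bond that joins two aromatic rings, through the plane. Next to the axis, N10 is bare, C9 bears a methyl group, C5 bears a hydrogen and C8 bears a trifluoromethyl group. Structures and energies rest on OrbMol v2, a neural network potential.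

A forecaster, given only the drawing and the motion, reasoned from the neighbours of the axis. The forecaster took the rings at the start to stand almost square to each other, with the trifluoromethyl group avoiding the pyrazole edge, the C9 methyl pressing from the other side, and conjugation too weak a reward to pull them flat. The forecaster judged the flat form in question the easier of the planar arrangements, as it kept the methyl away from the trifluoromethyl group. That form still paid on both sides, the forecaster reasoned: the C9 methyl pressed on the C5 hydrogen, and the trifluoromethyl group met the N10 lone pair with both bulk and electrostatic repulsion. These contacts opposed each other, as splaying away from one pushed the rings into the other, leaving only methyl twisting and trifluoromethyl rotation for relief. The forecaster let a small conjugation gain offset a little, let the distant enone-bearing substituent buttress the C9 methyl a little, and then committed to a single figure for the barrier.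

Now for the answer to your question. The zero is the starting minimum, in gas-phase electronic energy. Going over takes an 11.4 kcal/mol barrier. The barrier belongs to one starting conformer. Counted from the start, the final form is 1.7 kcal/mol higher, leaving 9.7 kcal/mol for the reverse step. The guess for the barrier, 9.5 kcal/mol, lay 1.9 kcal/mol too low.

Next, look at the geometry behind those energies. At the saddle point the twist of one ring against the other comes to 4°; it is about 65° in the first minimum and about 80° in the second minimum. On the twist at the start the forecaster gave 78°, which is about 13° too wide. At the saddle point C9 faces C5 and N10 faces C8. At the transition state, where C9 meets C5, H7···H5 is down to 1.96 Å, and where N10 passes C8, the nearest approach is N10···F2 at 2.62 Å. The torsion C9-N3-C4-C8 is -175° at the saddle. The potential stands in for ωB97M-V/def2-TZVPD. Follow the axis itself now. N3-C4 stays at 1.42 Å throughout, and the angle N3-C4-C8 runs from 122° through 124° at the saddle to 121°. Last, look beyond the ring edge. The group joined through C8-C6 turns as well: at the saddle point the dihedral angle C4-C8-C6-F2 comes to 56°. A second flat form, C9 beside C8, was left out.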